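Student: How high does the barrier come out when dihydrogen opens this small nitrogen ring, and what does the transition state look like?

Let us begin with what the forecaster could see, and what not. It saw the two reactants, `C=[C:8]1C[N:7]1C` and `[H][H]`, and the single product, `C=[CH:8]C[NH:7]C`. It was given the four bonds that change: C8-Ha forms, N7-Hb forms, Ha-Hb breaks, and N7-C8 breaks. It saw no energy, no length and no bond order from any calculation. In the drawn reactant, N7 and C8 are two of the three atoms of a ring, N7 carries a methyl group, and C8 carries a double bond to a carbon outside the ring. In the product the ring is gone, Hb sits on N7 and Ha sits on C8. The reacting atoms at the saddle point form a ring of four atoms.

Now the reasoning. The forecaster argued that adding dihydrogen over a single bond through four centres is electronically unfavourable. It reasoned that nothing is present to polarise the hydrogen molecule, so the barrier should be very high as a baseline. The forecaster thought that three features would bring the barrier down from that baseline. The small ring was thought to weaken the bond between N7 and C8. The lone pair on N7 was expected to take up Hb as a proton-like atom. The forecaster pictured C8 as able to take up Ha while its bond to nitrogen stretched, helped by the neighbouring double bond. On the geometry, the forecaster expected the hydrogen molecule to be activated but only moderately stretched, with Hb leaning toward nitrogen. The ring bond was expected to be substantially elongated, since the forecaster thought it had to open to expose orbitals to the incoming hydrogens. On position, the forecaster reasoned that a strong release of energy should make the transition state reactant-like, so it guessed an early one.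

The RGD1 data set reports no path followed from this saddle point at a DFT level; it assigned the saddle point to this reaction with a trained classifier. The saddle point and the energies are the set's: electronic energies at B3LYP-D3/TZVP in the gas phase, each side as the set optimised it, each molecule on its own. Ours, at B3LYP-D3(BJ)/def2-SVP on the set's geometries, are the bond orders (Wiberg, IAO basis) and the IAO charges.

Take the geometry of the four-membered arrangement bond by bond. For the hydrogen molecule, the optimised saddle point has Ha-Hb at 1.43 Å at the transition state. On this distance, the forecast of 1.00 Å for Ha-Hb is 0.43 Å shorter than the calculated value. The ring bond comes next, and here the structure shows N7-C8 at 1.49 Å. The forecast of 2.10 Å for N7-C8 is 0.61 Å longer than the calculated value. The two new contacts complete the set, with C8-Ha at 1.98 Å and N7-Hb at 1.09 Å.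

The bond orders tell how far each bond has come between the reactant picture and the product picture. For the two breaking bonds: Ha-Hb stands at 80% of its change in bond order at the transition state, and N7-C8 stands at 19% of its change in bond order. For the two forming bonds: N7-Hb stands at 70% of its change in bond order, and C8-Ha stands at 24% of its change in bond order. Averaged over the set, the four forming and breaking bonds have made 48% of their change in bond order on average. The spread among them is expressed by a synchronicity of 0.63 at the transition state. As for where the saddle point lies between the two sides, the blind forecast that the transition state would be early does not hold: the transition state is central.

That leaves the energies. The step as a whole has a reaction energy that comes to -50.7 kcal/mol. For the back reaction there is a reverse barrier above the product that comes to 115.6 kcal/mol. In the forward direction, which is what you asked about, the calculation gives a barrier of 64.9 kcal/mol above the separate reactants. Set beside that number, the blind forecast of 65.0 kcal/mol for the barrier lies 0.1 kcal/mol over the calculated value and counts as a hit.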